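A: The forecaster reasoned that this ring should come apart as a retro-dipolar cycloaddition.

B: What does the drawing offer?

A: The reactant is `[H]/N=[C:8]1\[CH2:4][N:2]=[N:7][O:5]1`, a five-membered ring running through C8, O5, N7, N2 and C4 and back to C8, with an imine on C8 outside the ring. Two bonds break, C4-N2 and C8-O5. The products are `[CH2:4]=[C:8]=N`, which holds C8 and C4, and `[N-:2]=[N+:7]=[O:5]`, which holds N2, N7 and O5.

B: Which of the two breaking bonds should stretch more?

A: The forecaster expected C4-N2 to be the longer one at the transition state. It reasoned that N2 would gain stability on its way into the linear triatomic, and that C4 would gain little from holding on. The forecaster thought that O5 would keep some conjugation with the imine carbon, so that C8-O5 would be the shorter one.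

B: And the transition state as a whole?

A: The forecaster pictured it as central. It reasoned that the very stable triatomic and the weak bonds of the ring should keep the barrier moderate.

B: Start with the geometry. What does the ring look like before anything happens?

A: The reactant has C4-N2 measuring 1.46 Å at the reactant end of the path and C8-O5 measuring 1.37 Å.

B: And the first of these at the saddle point?

A: The optimised structure has C4-N2 measuring 2.00 Å at the transition state. The forecast of 2.05 Å for C4-N2 came out 0.05 Å too long, which counts as a hit.

B: The carbon-oxygen bond?

A: Here the calculation arrives at C8-O5 measuring 2.17 Å. The forecast of 1.82 Å for C8-O5 came out 0.35 Å too short.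

B: What can be said of the bonding there, beyond distances?

A: By bond order is meant the Wiberg bond order in the IAO basis, by charge the IAO charge, at B3LYP-D3(BJ)/def2-SVP. The two breaking bonds stand at a bond order of 0.45 for C4-N2 at the transition state and a bond order of 0.25 for C8-O5. Inside the ring the computed structure carries a bond order of 2.07 for N7-N2, a bond order of 1.45 for C4-C8 and a bond order of 1.40 for O5-N7.

B: What about the atoms at the ends of the breaking bonds?

A: For the methylene carbon the calculation has -0.22 e on C4 at the reactant end of the path and -0.37 e on C4 at the transition state. Its partner in the ring carries -0.11 e on N2 at the reactant end of the path and -0.17 e on N2 at the transition state. The oxygen shows -0.23 e on O5 at the reactant end of the path and -0.31 e on O5 at the transition state, and the imine carbon shows 0.31 e on C8 at the reactant end of the path and 0.24 e on C8 at the transition state.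

B: How far along is each breaking bond, then?

A: C4-N2 stands at 55% of its change in bond order, and C8-O5 stands at 76% of its change in bond order. On average the two breaking bonds stand at 65% of their change in bond order. The blind forecast that the transition state would be central does not hold: the saddle point is late.

B: That leaves the energy.

A: What follows is electronic energy at ωB97M-V/def2-TZVP on geometries from B3LYP-D3(BJ)/def2-SVP in the gas phase wherever nothing else is named, with each barrier counted from the minimum at the reactant end of the path.

B: How do the two ends of the path compare?

A: For the fragmentation the calculation arrives at a reaction energy in electronic energy between the minima at the two ends of the path at ωB97M-V/def2-TZVP//B3LYP-D3(BJ)/def2-SVP in the gas phase that comes to 19.2 kcal/mol.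

B: And the climb to the saddle point?

A: On the geometries optimised at B3LYP-D3(BJ)/def2-SVP, the saddle point's and those of the minima on both sides, the barrier in electronic energy above the minimum at the reactant end of the path in the gas phase comes to 46.4 kcal/mol at B3LYP-D3(BJ)/def2-SVP, 56.7 kcal/mol at M06-2X/def2-TZVP and 56.6 kcal/mol at ωB97M-V/def2-TZVP. The blind forecast of 29.0 kcal/mol for the barrier in electronic energy above the minimum at the reactant end of the path at ωB97M-V/def2-TZVP//B3LYP-D3(BJ)/def2-SVP in the gas phase came out 27.6 kcal/mol too low.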